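`[H]/N=[CH:1]/C.C=C(C)[NH:5]N`

Notes to self on a pair of dehydrogenative couplings. What stays the same in both: the imine partner `[H]/N=[CH:1]/C`, the four reacting atoms, and the four bonds that change. The imine carbon C1 carries H1; the hydrazine nitrogen N5 carries H5 and an amino group. N5-C1 forms and H5-H1 forms; C1-H1 breaks and N5-H5 breaks. The products are an amidine-type molecule and dihydrogen. At the saddle point the reacting atoms C1, H1, H5 and N5 form a ring of four atoms in both members.

The one change is the group on N5. In the isopropenyl member the hydrazine is `C=C(C)NN`, and the whole step is `[H]/N=[CH:1]/C.C=C(C)[NH:5]N>>[H]/N=[C:1](/C)[N:5](N)C(=C)C.[H][H]`. In the methyl member the hydrazine is `C[NH:5]N`, giving `[H]/N=[C:1](/C)[N:5](C)N` and dihydrogen. The varied group sits directly on an atom that takes part in two of the changing bonds, N5-C1 and N5-H5.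

Questions to keep open while reading on. What does the swap do to the barrier? Do the two bonds at N5 look different at the saddle point from one member to the other? Where does each step end in energy?

Conventions before any number: energies are given in electronic energy at B3LYP-D3/TZVP in the gas phase, unless something else is named, and a barrier is counted from the separate reactants, each as the data set optimised it on its own. The energies are the RGD1 data set's own, at B3LYP-D3/TZVP; the set assigned each saddle point to its reaction with a trained classifier and reports no path followed from any of them at a DFT level; bond orders and charges are ours, at B3LYP-D3(BJ)/def2-SVP on the data set's geometries.

On the barrier, the computed result is that from the methyl member to the isopropenyl member the barrier in electronic energy at B3LYP-D3/TZVP in the gas phase (above the separate reactants, each as the data set optimised it on its own) goes up by 5.1 kcal/mol, from 67.3 kcal/mol to 72.4 kcal/mol.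

Now the saddle points, one still picture per member. For what follows, by bond order is meant the Wiberg bond order in the IAO basis, at B3LYP-D3(BJ)/def2-SVP on the data set's geometries.

The group stands on N5. The bonds to ask about next are N5-C1 and N5-H5. For the isopropenyl member: at the transition state of the isopropenyl member, N5-C1 is further along than N5-H5. For the methyl member: N5-C1 is further along than N5-H5 at the transition state of the methyl member.

Next, N5-C1 against the bond that C1 gives up, C1-H1. Here at the transition state of the isopropenyl member, C1-H1 and N5-C1 are about equally far along, and C1-H1 and N5-C1 are about equally far along at the transition state of the methyl member.

Then the dihydrogen bond H5-H1 set against C1-H1: at the transition state of the isopropenyl member, H5-H1 is less advanced than C1-H1, and at the transition state of the methyl member, H5-H1 is less advanced than C1-H1.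

Position of the saddle point between the two sides: the transition state is central in both members.

Setting the members side by side, bond by bond: the two members are about the same in the mean share of their change in bond order that the four forming and breaking bonds have made, the share of its change in bond order that H5-H1 has made, the share of its change in bond order that N5-C1 has made, the share of its change in bond order that C1-H1 has made, the share of its change in bond order that N5-H5 has made and the synchronicity, all at the transition state.

Now the product side, one member at a time. The isopropenyl step comes to a reaction energy of 8.5 kcal/mol in electronic energy at B3LYP-D3/TZVP in the gas phase (between the molecules of the two sides, each as the data set optimised it on its own) for the isopropenyl member. The methyl step comes to a reaction energy of 1.2 kcal/mol in electronic energy at B3LYP-D3/TZVP in the gas phase (between the molecules of the two sides, each as the data set optimised it on its own) for the methyl member.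

Side by side: the reaction energy in electronic energy at B3LYP-D3/TZVP in the gas phase (between the molecules of the two sides, each as the data set optimised it on its own) for the methyl member, 1.2 kcal/mol, is lower than that for the isopropenyl member, 8.5 kcal/mol.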